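`Cl[C:7]([CH:9]=[C:5]=[O:8])=[O:10].C[C:2](c1ccccc1F)=[O:6]>>C[C@@:2]1(c2ccccc2F)[O:10][C:7](Cl)=[CH:9][C:5](=[O:8])[O:6]1`

`C[C:7](=[O:10])[CH:9]=[C:5]=[O:8].C[C:2](c1ccccc1F)=[O:6]>>C[C:7]1=[CH:9][C:5](=[O:8])[O:6][C@:2](C)(c2ccccc2F)[O:10]1`

Taken from left to right as drawn, the one reaction is a [4+2] cycloaddition of an alpha-oxoketene with a carbonyl compound to a 1,3-dioxin-4-one and so is the other.

The single change between the two structures is the group on C7: a chlorine atom in the chloro member, a methyl group in the methyl member. On the left-hand side of each reaction stand two molecules. One is the alpha-oxoketene, in which C7 carries O10 as a carbonyl oxygen and is bonded through C9 to the ketene carbon C5, which bears O8. The other is a ketone, the same in both members, whose carbonyl carbon C2 bears O6, a methyl group and an ortho-fluorophenyl ring. The right-hand side of each reaction is one molecule with a six-membered ring. Its ring atoms, in sequence, are C2, O10, C7, C9, C5 and O6. The right-hand side has two bonds that the left-hand side lacks: O10-C2 and C5-O6. No pair of atoms bonded on the left-hand side is separated on the right-hand side. O10-C7, C9-C5 and C2-O6 each drop to a single bond, and C7-C9 rises to a double bond. The varied group stands directly on C7, an atom whose bonds change: on the left-hand side C7 is a carbonyl carbon, on the right-hand side a ring carbon in the double bond to C9. O10, the neighbour of C7 on both sides, is one end of the new bond O10-C2.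

Both reaction energies are defined alike: the difference between the separate, relaxed molecules of the two sides, with the left-hand side subtracted; neither the kind of energy nor the level changes: each number is an electronic reaction energy at B3LYP-D3(BJ)/def2-SVP; which member has the lower, that is the more negative, reaction energy is said only for differences above 1.0 kcal/mol; structures are not part of the comparison: reactants and products are the gas-phase ones in both media.

In the gas phase the chloro member shows a reaction energy of -16.3 kcal/mol, the methyl member one of -28.5 kcal/mol; the methyl member's reaction energy is the lower of the two, by 12.2 kcal/mol.

In a conductor-like polarizable continuum model of toluene, -15.1 kcal/mol is computed as the reaction energy of the chloro member, -27.3 kcal/mol as that of the methyl member; the difference comes to 12.2 kcal/mol, and the lower value belongs to the methyl member.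

Run the methyl member's reaction forwards and the chloro member's backwards, on paper: the energy of that exchange is the methyl member's reaction energy less the chloro member's.

The step from the gas phase to the conductor-like model of toluene changes the reaction energy of the chloro member by +1.2 kcal/mol and that of the methyl member by +1.2 kcal/mol; the difference is -12.2 kcal/mol both times: unchanged to the tenth.

For 824 pairs from 468 reactions of the class, by size, reaction energies shift by 0.9 kcal/mol in the median and differences change by 0.3 kcal/mol; eight in ten differences change by no more than 0.6 kcal/mol; of 551 pairs with a lower member in the gas phase, that member is still the lower in the conductor-like model of toluene in 524, the other one in none, and the call is too close in 27; that count includes this pair.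

In the case of one more pair from this class, the difference in the gas phase serves as the estimate in the conductor-like model of toluene, to within 0.6 kcal/mol eight times out of ten; in 524 of the 551 ranked pairs the lower member stays the same; the 0.3 kcal/mol of a difference compares with 0.9 kcal/mol for a reaction energy on its own: at least double; what is measured is the change of medium, not the error of the continuum model.

The rule holds exactly here: the difference is the same to the tenth at both settings; in the gas phase as in the conductor-like model of toluene, the lower reaction energy belongs to the methyl member.

How often such an estimate holds was counted on some computed cases of the class; for further cases it may hold less often.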